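What barrier does this step have at each of six levels of theory, on the same optimised structures?

The ring of atoms in which the bonds change holds five reacting atoms at the saddle point of this reaction: `[CH2:4]=[S+:1][O-:8].C/[CH:2]=[CH:3]\c1cccnc1>>C[C@@H:2]1[CH2:4][S:1][O:8][C@@H:3]1c1cccnc1`. Going round it, these are C4, S1, O8, C3 and C2. As drawn, from left to right, this step is a 1,3-dipolar cycloaddition of a sulfine (a thiocarbonyl oxide) to an alkene.

On the left, C4 is a methylene carbon doubly bonded to S1, and S1 carries O8, with a formal positive charge on S1 and a formal negative charge on O8. In the alkene, C2 bears a methyl group and C3 a pyridine ring, and these two groups stand cis across the double bond. On the right, the product is a five-membered ring in which S1 is bonded to C4 and O8. Reading the two sides against each other, C4-C2 forms and O8-C3 forms. C4-S1 drops to a single bond, and so does C2-C3. The saddle point is endo, with the methyl group as the reference group.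

The saddle point and the minima on both sides were optimised at B3LYP-D3(BJ)/def2-SVP, the geometry's own level; each of the other five levels is a single point on those geometries. What does going from the geometry's own level to each of the others do to the barrier? And what barrier stands at each level? Unless something else is named, an energy here is an electronic energy at B3LYP-D3(BJ)/def2-SVP in the gas phase, and a barrier is counted from the separated molecules.

The levels come here one functional after another, and within a functional one basis set after another. Two levels sharing a functional open the series. In electronic energy in the gas phase, the change from B3LYP-D3(BJ)/def2-SVP to M06-2X/6-31G(d)//B3LYP-D3(BJ)/def2-SVP raises the barrier, counted from the separated molecules, by 4.8 kcal/mol. With the other basis set of that pair, in electronic energy in the gas phase, the change from B3LYP-D3(BJ)/def2-SVP to M06-2X/def2-TZVP//B3LYP-D3(BJ)/def2-SVP raises the barrier, counted from the separated molecules, by 10.9 kcal/mol. A second pair of levels shares another functional. In electronic energy in the gas phase, the change from B3LYP-D3(BJ)/def2-SVP to ωB97X-D/def2-SVP//B3LYP-D3(BJ)/def2-SVP raises the barrier, counted from the separated molecules, by 6.3 kcal/mol. For the other basis set of this pair, in electronic energy in the gas phase, the change from B3LYP-D3(BJ)/def2-SVP to ωB97X-D/6-311+G(d,p)//B3LYP-D3(BJ)/def2-SVP raises the barrier, counted from the separated molecules, by 8.0 kcal/mol. One level remains, with a functional of its own: in electronic energy in the gas phase, the change from B3LYP-D3(BJ)/def2-SVP to ωB97M-V/def2-TZVP//B3LYP-D3(BJ)/def2-SVP raises the barrier, counted from the separated molecules, by 11.7 kcal/mol.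

The barriers themselves come in the same order, with the geometry's own level at the head. The series begins with a barrier in electronic energy above the separated molecules at B3LYP-D3(BJ)/def2-SVP in the gas phase that comes to 8.3 kcal/mol. The opening pair of levels brings a barrier in electronic energy above the separated molecules at M06-2X/6-31G(d)//B3LYP-D3(BJ)/def2-SVP in the gas phase that comes to 13.1 kcal/mol, and beside it a barrier in electronic energy above the separated molecules at M06-2X/def2-TZVP//B3LYP-D3(BJ)/def2-SVP in the gas phase that comes to 19.3 kcal/mol. From the second pair come a barrier in electronic energy above the separated molecules at ωB97X-D/def2-SVP//B3LYP-D3(BJ)/def2-SVP in the gas phase that comes to 14.7 kcal/mol and a barrier in electronic energy above the separated molecules at ωB97X-D/6-311+G(d,p)//B3LYP-D3(BJ)/def2-SVP in the gas phase that comes to 16.4 kcal/mol. The remaining level closes the series with a barrier in electronic energy above the separated molecules at ωB97M-V/def2-TZVP//B3LYP-D3(BJ)/def2-SVP in the gas phase that comes to 20.0 kcal/mol.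

Now the reaction energies, in the same order. What separates the two sides of the step at each level? The opening entry is a reaction energy in electronic energy between the separate, relaxed molecules of the two sides at B3LYP-D3(BJ)/def2-SVP in the gas phase that comes to -44.6 kcal/mol. Next stand a reaction energy in electronic energy between the separate, relaxed molecules of the two sides at M06-2X/6-31G(d)//B3LYP-D3(BJ)/def2-SVP in the gas phase that comes to -53.5 kcal/mol and a reaction energy in electronic energy between the separate, relaxed molecules of the two sides at M06-2X/def2-TZVP//B3LYP-D3(BJ)/def2-SVP in the gas phase that comes to -37.2 kcal/mol. The second pair contributes a reaction energy in electronic energy between the separate, relaxed molecules of the two sides at ωB97X-D/def2-SVP//B3LYP-D3(BJ)/def2-SVP in the gas phase that comes to -50.5 kcal/mol and a reaction energy in electronic energy between the separate, relaxed molecules of the two sides at ωB97X-D/6-311+G(d,p)//B3LYP-D3(BJ)/def2-SVP in the gas phase that comes to -44.4 kcal/mol. Last comes a reaction energy in electronic energy between the separate, relaxed molecules of the two sides at ωB97M-V/def2-TZVP//B3LYP-D3(BJ)/def2-SVP in the gas phase that comes to -36.5 kcal/mol.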